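The 2-chlorophenyl member is `Clc1ccccc1[C:1]#[N+:6][S-:4].C[C:8]#[C:3]Br>>C[c:8]1[c:1](-c2ccccc2Cl)[n:6][s:4][c:3]1Br`, and the 4-fluorophenyl member is `Fc1ccc([C:1]#[N+:6][S-:4])cc1.C[C:8]#[C:3]Br>>C[c:8]1[c:1](-c2ccc(F)cc2)[n:6][s:4][c:3]1Br`. The two reactions drawn here belong to one class: read from left to right, each is a 1,3-dipolar cycloaddition of a nitrile sulfide to an alkyne.

In both reactions the alkyne is the same molecule, `C[C:8]#[C:3]Br`: a methyl group stands on C8, a bromine atom stands on C3, and a triple bond joins these two carbons. The nitrile sulfide of the 2-chlorophenyl member is `Clc1ccccc1[C:1]#[N+:6][S-:4]`, and that of the 4-fluorophenyl member is `Fc1ccc([C:1]#[N+:6][S-:4])cc1`. Both contain the chain of three atoms C1, N6 and S4: C1 is triply bonded to N6, N6 carries the formal positive charge, and the terminal S4 carries the formal negative charge. In each reaction two bonds form, C1-C8 and S4-C3, and no bond breaks outright. The triple bonds C1-N6 and C8-C3 end as bonds of the new ring. The one group that is changed is the aryl group, attached directly to C1, an atom that gains a bond. In the 2-chlorophenyl member the chlorine stands on the ring carbon next to the point of attachment; in the 4-fluorophenyl member the fluorine stands on the ring carbon opposite it. Each product is an isothiazole, with a five-membered ring. Its atoms run C1, N6, S4, C3, C8, with the aryl group on C1, the methyl group on C8 and the bromine atom on C3.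

A barrier means, for both members, the height above the separated molecules; electronic energy and the level B3LYP-D3(BJ)/def2-SVP apply to every barrier here; both media use one set of geometries, optimised in the gas phase; which barrier is the lower is said only for gaps over 1.0 kcal/mol. In the gas phase one finds a barrier of 10.0 kcal/mol for the 2-chlorophenyl member and of 11.0 kcal/mol for the 4-fluorophenyl member; at 1.0 kcal/mol apart the two are too close to call. The 2-chlorophenyl member's barrier stands at 10.9 kcal/mol and the 4-fluorophenyl member's at 12.0 kcal/mol in a conductor-like polarizable continuum model of toluene; the 2-chlorophenyl member's is the lower by 1.1 kcal/mol. With the change of medium the 2-chlorophenyl member's barrier moves by +0.9 kcal/mol and the 4-fluorophenyl member's by +1.0 kcal/mol; the gap, the 4-fluorophenyl member's barrier less the 2-chlorophenyl member's, goes from +1.0 kcal/mol to +1.1 kcal/mol: a move of 0.1 kcal/mol. With 312 pairs of 247 reactions of this class counted, a barrier's move has a median size of 1.2 kcal/mol, a gap's move one of 0.1 kcal/mol, and eight of ten gaps move by no more than 0.3 kcal/mol; where the gap is called in the gas phase, in 99 pairs, the order holds in the conductor-like model of toluene in 91, turns in none and is too close to call in 8; this pair is among those counted. Where a further pair of the class comes in, the gap in the conductor-like model of toluene is usually found within 0.3 kcal/mol of the gap in the gas phase; a barrier by itself moves by 1.2 kcal/mol in the median, at least twice as far as a gap (0.1 kcal/mol); none of these numbers says how accurate the continuum model is. This pair's own move of the gap, 0.1 kcal/mol, lies within the 0.3 kcal/mol that covers eight cases of ten; in the gas phase the two are too close to call; in the conductor-like model of toluene the 2-chlorophenyl member has the lower barrier.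

How often such an estimate holds was counted on some computed cases of the class; for further cases it may hold less often.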